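What do the drawn structures say before any number is asked for? In `C[C:1](C)=[CH2:5]` the carbon C1 bears two methyl groups and is doubly bonded to the methylene carbon C5. In `[H]/N=[C:2](\C)[O:6]O` the carbon C2 carries a methyl group, a doubly bonded nitrogen with one hydrogen, and the oxygen O6, which is itself bonded to a hydroxyl oxygen. In the product `[H]/N=[C:2](/C)[CH2:5][C:1](C)(C)[O:6]O` C5 is attached to C2 and O6 to C1. So C2-C5 forms, O6-C1 forms and C2-O6 breaks, while C1-C5 drops to a single bond. The four reacting atoms make up a ring of four atoms at the saddle point.

What would one guess from this alone? The forecaster reasoned that a four-centre addition of this kind should be costly. It thought that the two methyl groups on C1 and the imine-type carbon C2 would give some polar help and pull the barrier down. The forecaster pictured the hydroperoxy group bridging C2 and C1, since charge separation should be expensive without a medium. It expected C2-O6 to be strongly stretched, and it expected C5 to stand at a long distance from C2. The forecaster judged that the breaking of C2-O6 would be further along than the making of C2-C5.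

The saddle point and the energies are the RGD1 data set's: electronic energies at B3LYP-D3/TZVP in the gas phase, each side as the set optimised it, each molecule on its own. The set assigned the saddle point to this reaction with a trained classifier and reports no path followed from it at a DFT level. Bond orders (Wiberg, IAO basis) and IAO charges are ours, at B3LYP-D3(BJ)/def2-SVP on the set's geometries.

How long are the three bonds in the ring? The optimised saddle point has lengths of 1.88 Å for C2-C5 and 1.98 Å for O6-C1 and 1.72 Å for C2-O6 at the transition state. For the new carbon-carbon contact, the forecast of 2.05 Å for C2-C5 was 0.17 Å too long. The forecast of 1.95 Å for C2-O6 was 0.23 Å too long.

How far has each bond come? In bond-order terms, C2-C5 has made 55% of its change in bond order, and C2-O6 has made 48% of its change in bond order. Concerning these two bonds, the blind forecast that C2-O6 would be further along than C2-C5 at the transition state has the numbers leaning against it: they put C2-C5 ahead, though not by enough on every measure for a firm call. What of the second new bond? There O6-C1 has made 35% of its change in bond order at the transition state, and C2-C5 is further along than O6-C1 at the transition state. Where does the saddle point stand between the two sides? By the computed bond orders, on average the three forming and breaking bonds stand at 46% of their change in bond order at the transition state, and the transition state is central.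

How high is the climb? The calculation finds a 53.0 kcal/mol barrier above the separate reactants. On that height, the blind forecast of 60.0 kcal/mol for the barrier was 7.0 kcal/mol too high. How do the two sides compare? Between them lies a -10.8 kcal/mol reaction energy. The way back meets a 63.8 kcal/mol reverse barrier above the product.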